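Start with what the forecaster could see, and what not. It had the two drawn structures, the list of bonds that change, the method and the medium. It had no energy, no length and no bond order from any calculation. You are in the same position for the next few minutes, so look at the drawing with me: `C/[CH:1]=[C:9](/N)[CH:4](C)[C:5](=O)O>>C[CH:1]1[C:9](N)([C:5](=O)O)[CH:4]1C`.

What do you read off the reactant `C/[CH:1]=[C:9](/N)[CH:4](C)[C:5](=O)O`? C1 and C9 share a double bond. C9 carries the amino group. Its saturated neighbour C4 carries a methyl group and the carboxyl carbon C5. And the product `C[CH:1]1[CH:4](C)[C:9]1(N)[C:5](=O)O`? There C1, C9 and C4 make a ring of three carbon atoms, and the carboxyl group now sits on C9, beside the amino group. Read the changes bond by bond. C4-C5 breaks. C5-C9 forms. C4-C1 forms and makes the ring. C9-C1 drops to a single bond. So the carboxyl group moves from one carbon to its neighbour, and a small ring is made in the same step.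

How did the forecaster get from there to its guesses? The forecaster reasoned that a shift of a carbon substituent across a double bond, coupled with closure of a small ring, would have no cheap ionic or pericyclic route in the gas phase. It thought that the amino group and the carboxyl carbon could lend some polarization, and that this would take only a small amount off the cost. The forecaster pictured a bridged, partly diradical arrangement of C4, C5 and C9 at the top of the path. A very high barrier was therefore expected. The forecaster judged the product to be costly to make, and it expected a saddle point lying well toward that product. From such a position the old C4-C5 bond should be much stretched, with C5 expected to bridge C4 and C9. The new C4-C1 contact should by the same argument be fairly short already.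

Now to the calculation, and geometry comes before energy. Where are the four reacting atoms at the saddle point? They form a ring of four atoms there. Take the ring-closing bond to begin with: the optimised structure has a C4-C1 distance of 2.27 Å at the transition state, against a C4-C1 distance of 1.50 Å at the product end of the path. On this distance, the blind forecast of 1.95 Å for C4-C1 at the transition state was 0.32 Å too short. What about the bond that the carboxyl group has to give up? In the reactant you find a C4-C5 distance of 1.52 Å at the reactant end of the path, and at the top of the path a C4-C5 distance of 1.50 Å at the transition state. The forecast of 2.10 Å for C4-C5 was 0.60 Å too long. The third bond, the one that receives the carboxyl carbon, shows a C5-C9 distance of 1.72 Å.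

Lengths are one way to ask how far a bond has come; bond orders are another. A word on terms: by bond order is meant the Wiberg bond order in the IAO basis, by charge the IAO charge, at B3LYP-D3(BJ)/def2-SVP. Counted in this way, C4-C5 stands at 2% of its change in bond order at the transition state, while C5-C9 stands at 62% of its change in bond order and C4-C1 stands at 37% of its change in bond order. What does the sequence look like? Along the path C5-C9 changes before C4-C5, and along the path C4-C5 lags behind C4-C1. Is there a resting place on the way? The path runs in two stages through a single transition state, with no minimum between them. For the whole set, the three forming and breaking bonds have made 34% of their change in bond order on average at the transition state. As to where the saddle point lies, the blind forecast that the transition state would be late does not hold: the saddle point is early.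

That leaves the height, and you need the convention for it: barriers are counted from the minimum at the reactant end of the path; unless something else is named they are given in electronic energy, in the gas phase, at ωB97M-V/def2-TZVP//B3LYP-D3(BJ)/def2-SVP. From one end of the path to the other, the calculation finds a reaction energy of 9.6 kcal/mol in electronic energy between the minima at the two ends of the path at ωB97M-V/def2-TZVP//B3LYP-D3(BJ)/def2-SVP in the gas phase. How high is the top? The climb is a barrier in electronic energy above the minimum at the reactant end of the path at ωB97M-V/def2-TZVP//B3LYP-D3(BJ)/def2-SVP in the gas phase that comes to 76.8 kcal/mol. Against that number, the blind forecast of 75.0 kcal/mol for the barrier in electronic energy above the minimum at the reactant end of the path at ωB97M-V/def2-TZVP//B3LYP-D3(BJ)/def2-SVP in the gas phase was 1.8 kcal/mol too low, which counts as a hit.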